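This case turns on two small molecules and on the groups next to their reacting atoms. The three-atom partner is `[CH:2]#[N+:9][CH2-:8]`: C2 is a terminal carbon that carries one hydrogen and is joined by a triple bond to the cationic N9, while C8 is a methylene carbon with the formal negative charge, joined to N9 by a single bond. Neither end of this partner carries anything but hydrogen. The second molecule is `COC[C:6]1=[CH:1]CCCC1`. Its carbon ring has six members and one double bond. That double bond joins C6 and C1. C6 carries no hydrogen: it bears the methoxymethyl group and a ring methylene. C1 bears one hydrogen and the other ring methylene.

Both ends of the three-atom partner must bond to the two carbons of the double bond, and the drawn structures allow this in two ways. On path 1, C2-C6 forms and C8-C1 forms, as drawn in `[CH:2]#[N+:9][CH2-:8].COC[C:6]1=[CH:1]CCCC1>>COC[C@:6]12CCCC[C@H:1]1[CH2:8][N:9]=[CH:2]2`, and the product is `COC[C@@:6]12[CH:2]=[N:9][CH2:8][C@@H:1]1CCCC2`. On path 2, C2-C1 forms and C8-C6 forms, as drawn in `[CH:2]#[N+:9][CH2-:8].COC[C:6]1=[CH:1]CCCC1>>COC[C@@:6]12CCCC[C@@H:1]1[CH:2]=[N:9][CH2:8]2`, and the product is `COC[C@@:6]12CCCC[C@@H:1]1[CH:2]=[N:9][CH2:8]2`. In each product the link between C6 and C1 drops to a single bond, and C6 is a quaternary carbon holding the methoxymethyl group. On path 1 that carbon stands next to C2, which is doubly bonded to N9; on path 2 it stands next to the methylene C8.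

A blind forecast addressed which path should have the lower barrier, working from the structures alone. The forecaster reasoned that C8 would be the nucleophilic end of the three-atom partner, which is probably a mistake: in a nitrile ylide like this one, that end is usually the nitrile carbon, C2. From that probably mistaken premise, it reasoned that C2 would be the more electrophilic end. The forecaster judged that the methoxymethyl group would act as a weak donor through its alkyl carbon. The forecaster thought that C1 would then be the more exposed alkene carbon and the more favourable partner for C8. The forecaster pictured C2 as a slim, linear end able to approach the substituted C6. To the forecaster, path 2 would force the hydrogen-bearing C8 onto that same carbon. The forecaster expected that path 1 would have the lower barrier.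

Energies are given in electronic energy at ωB97M-V/def2-TZVP//B3LYP-D3(BJ)/def2-SVP in the gas phase and a barrier is counted from the separated molecules, unless something else is named. The blind forecast that path 1 would have the lower barrier does not hold: the barrier in electronic energy above the separated molecules at ωB97M-V/def2-TZVP//B3LYP-D3(BJ)/def2-SVP in the gas phase on path 2, 12.5 kcal/mol, and that on path 1, 12.0 kcal/mol, are about the same.

Two carbon-carbon contacts define each saddle point. In terms of distance, C2-C6 at the transition state of path 1, 2.34 Å, is shorter than C8-C1, 2.45 Å. Bond order is the second measure, and the bond orders are of Wiberg's kind, in the IAO basis, at B3LYP-D3(BJ)/def2-SVP. C2-C6 has made 27% of its change in bond order at the transition state of path 1, and C8-C1 has made 27% of its change in bond order.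

The crosswise pairing can be read in the same two measures. By distance, C2-C1 at the transition state of path 2, 2.38 Å, is shorter than C8-C6, 2.42 Å. By bond order, C2-C1 has made 27% of its change in bond order at the transition state of path 2, and C8-C6 has made 26% of its change in bond order.

With both saddle points in hand, the question is how far apart they lie in energy. The barrier in electronic energy above the separated molecules at ωB97M-V/def2-TZVP//B3LYP-D3(BJ)/def2-SVP in the gas phase of path 1 and that of path 2 lie 0.5 kcal/mol apart, which counts as about the same. Path 1 and path 2 lie too close to name a winner.

Within each path, the two forming bonds can also be compared with each other. C8-C1 and C2-C6 are about equally far along at the transition state of path 1, and C2-C1 and C8-C6 are about equally far along at the transition state of path 2. As to position on the path, the transition state is early in both paths. The two bicyclic products can be set side by side as well: the reaction energy in electronic energy between the separate, relaxed molecules of the two sides at ωB97M-V/def2-TZVP//B3LYP-D3(BJ)/def2-SVP in the gas phase on path 2, -73.9 kcal/mol, is lower than that on path 1, -72.8 kcal/mol. For the same two saddle points, the barrier in electronic energy above the separated molecules at B3LYP-D3(BJ)/def2-SVP in the gas phase on path 2, 9.5 kcal/mol, and that on path 1, 9.0 kcal/mol, are about the same.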